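`CC[c:4]1o[cH:3][cH:5][cH:8]1.C[N:7]=[O:9]`

The bonds change in a ring of six reacting atoms: C3, C5, C8 and C4 from `CC[c:4]1[cH:8][cH:5][cH:3]o1`, N7 and O9 from `C[N:7]=[O:9]`. C3-N7 and C4-O9 are the two bonds that form.

The two reactions differ in one group. The ethyl member carries an ethyl group on C4, and the methylthio member, `CS[c:4]1[cH:8][cH:5][cH:3]o1`, carries a methylthio group on that same carbon. C4 is one end of the new bond C4-O9: the change sits on an atom that gains a bond. What happens to the barrier? What happens to each new bond, to the charges at C4 and O9, and to the energy at the end of the step?

The barrier comes first. What follows is electronic energy at ωB97M-V/def2-TZVP on geometries from B3LYP-D3(BJ)/def2-SVP in the gas phase wherever nothing else is named, with each barrier counted from the separated molecules. On that footing the calculation arrives at a barrier of 16.2 kcal/mol in electronic energy above the separated molecules at ωB97M-V/def2-TZVP//B3LYP-D3(BJ)/def2-SVP in the gas phase for the ethyl member. The second reaction comes to a barrier of 15.2 kcal/mol in electronic energy above the separated molecules at ωB97M-V/def2-TZVP//B3LYP-D3(BJ)/def2-SVP in the gas phase for the methylthio member. Put as one difference, the barrier in electronic energy above the separated molecules at ωB97M-V/def2-TZVP//B3LYP-D3(BJ)/def2-SVP in the gas phase of the methylthio member lies 1.1 kcal/mol below that of the ethyl member.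

Now the transition states. The bond orders are of Wiberg's kind, in the IAO basis and the charges are IAO charges, at B3LYP-D3(BJ)/def2-SVP. Start at C4-O9, the bond on the carbon that bears the group. Has it come further than C3-N7? At the transition state of the ethyl member, C3-N7 is further along than C4-O9. Likewise, at the transition state of the methylthio member, C3-N7 is further along than C4-O9.

How evenly do the bonds change? The synchronicity at the transition state of the methylthio member, 0.60, is smaller than that at the transition state of the ethyl member, 0.66. Along the path, the transition state is central in both members. For the remaining measures of progress, the two members are about the same in the mean share of their change in bond order that the two forming bonds have made, the charge on C3 and the charge on N7, all at the transition state.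

What charge do the two ends of the new bond carry? At the carbon that bears the group, the charge on C4 at the transition state of the methylthio member, 0.15 e, is more negative than that at the transition state of the ethyl member, 0.30 e. At the oxygen, the charge on O9 at the transition state of the methylthio member, -0.44 e, is more negative than that at the transition state of the ethyl member, -0.41 e.

Where does the step end? In each product C5-C8 rises to a double bond, while C3-C5, C8-C4 and N7-O9 each drop to a single bond. For the energy of that change, the reaction energy in electronic energy between the separate, relaxed molecules of the two sides at ωB97M-V/def2-TZVP//B3LYP-D3(BJ)/def2-SVP in the gas phase for the ethyl member, -9.5 kcal/mol, is lower than that for the methylthio member, -6.0 kcal/mol.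

What do the barriers look like on the geometry's own footing? The barrier in electronic energy above the separated molecules at B3LYP-D3(BJ)/def2-SVP in the gas phase for the methylthio member, 9.1 kcal/mol, is lower than that for the ethyl member, 11.1 kcal/mol.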